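Start with what is drawn, `C[Se@@:6](=[O:5])[C@H:9]1CCC[CH2:7]1>>C[Se:6][OH:5].C1C[CH:9]=[CH:7]C1`: Se6 carries a methyl group, the doubly bonded oxygen O5 and the ring carbon C9. The step drawn here, read from left to right, is a selenoxide syn elimination.

The left side is one neutral molecule, with no formal charge drawn anywhere. Its ring is a cyclopentane with one substituent, so there are five ring carbons and one branch point. C9 is that branch point: beyond Se6 it bears one hydrogen, and its two ring neighbours are C7 and an unlabelled methylene. C7 is a methylene as well. It bears the named hydrogen H7 and a second hydrogen, and its other ring neighbour is again an unlabelled methylene. The three unlabelled methylene groups and the methyl group on Se6 stay as drawn on both sides.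

The step involves five atoms: H7 and the labelled atoms O5, Se6, C7 and C9. They form a chain as drawn, with O5 bonded to Se6, Se6 to C9, C9 to C7 and C7 to H7.

Now the changes, read off those labels. H7 passes from carbon to oxygen: the H7-C7 bond breaks and the H7-O5 bond forms. The C9-Se6 bond breaks, which takes the selenium off the ring. The C7-C9 bond rises to a double bond. Selenium and oxygen stay bonded to each other, drawn double on the left and single on the right.

Two molecules stand on the right. One is cyclopentene, where C7 and C9 now each bear one hydrogen. The other has Se6 bearing the methyl group and the hydroxyl oxygen O5.

Counted from the reactant at its lowest located minimum; in this class one molecule passes through the saddle point; all at B3LYP-D3(BJ)/def2-SVP, geometries and harmonic frequencies too, as an ideal gas at 298.15 K and 1 atm. A Gibbs free energy of activation adds to the electronic barrier the changes in zero-point energy, thermal enthalpy and, times minus the temperature, entropy. The barrier goes from 16.9 kcal/mol in electronic energy to 13.4 kcal/mol in free energy: by -3.5 kcal/mol. Over 69 counted reactions of the class: a median of -3.6 kcal/mol, -4.3 kcal/mol to -3.0 kcal/mol for four in five; here it lies inside that range. A margin of 0.7 kcal/mol around the electronic barrier less 3.6 kcal/mol took in at least four in five of these reactions: keep it for a further reaction. For this reaction the median correction gives 13.3 kcal/mol, the computed barrier 13.4 kcal/mol: a gap of 0.1 kcal/mol, inside the margin. This step's electronic barrier is better taken from ωB97M-V/def2-TZVP, which on the same geometries gives 24.5 kcal/mol.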